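Two new bonds have to be made when `CC[C:3]#[N+:8][CH2-:4]` meets `C[C:9]#[C:5]C1CCC1`, and each one joins an end of the three-atom chain to an end of the triple bond. No bond breaks as drawn. C5-C9 and C3-N8, triple bonds in the starting molecules, stand as double bonds in each product. What has to be known at the outset is which ends can meet. On one side sit C3, which carries the ethyl group, and C4, the methylene end bonded to N8. On the other side sit C9, which carries the methyl group, and C5, which carries the cyclobutyl ring. Two pairings are open, and each is a path.

Path 2 is drawn as `CC[C:3]#[N+:8][CH2-:4].C[C:9]#[C:5]C1CCC1>>CC[C:3]1=[N:8][CH2:4][C:9](C)=[C:5]1C1CCC1`: C3-C5 forms and C4-C9 forms. The cyclobutyl ring then stands on C5, bonded to C3, and the methyl group on C9, bonded to C4. Path 1 is drawn as `CC[C:3]#[N+:8][CH2-:4].C[C:9]#[C:5]C1CCC1>>CC[C:3]1=[N:8][CH2:4][C:5](C2CCC2)=[C:9]1C`: C3-C9 forms and C4-C5 forms. Here the cyclobutyl ring stands on C5, bonded to C4, and the methyl group on C9, bonded to C3. Both `CCC1=NCC(C)=C1C1CCC1` and `CCC1=NCC(C2CCC2)=C1C` hold a five-membered ring of four carbons and one nitrogen.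

A sceptic wants three things settled. How far has each new bond come at the saddle point? How high is each barrier, and can the gap between them carry a verdict? And what, if anything, tells the two transition states apart?

Progress needs a measure: bond orders are Wiberg bond orders in the IAO basis, at B3LYP-D3(BJ)/def2-SVP. Take path 2 up to its transition state, where C3-C5 stands at 19% of its change in bond order at the transition state of path 2, and C4-C9 stands at 20% of its change in bond order. Path 1 gets the same check: C3-C9 stands at 19% of its change in bond order at the transition state of path 1, and C4-C5 stands at 19% of its change in bond order.

Heights are the next thing to know, and they need a convention: unless something else is named, an energy here is an electronic energy at ωB97M-V/def2-TZVP on geometries from B3LYP-D3(BJ)/def2-SVP in the gas phase and a barrier is counted from the separated molecules. Both paths start from the same two molecules, and in the calculation the barrier in electronic energy above the separated molecules at ωB97M-V/def2-TZVP//B3LYP-D3(BJ)/def2-SVP in the gas phase on path 1, 10.5 kcal/mol, and that on path 2, 11.1 kcal/mol, are about the same. How wide is the gap, exactly? The barrier in electronic energy above the separated molecules at ωB97M-V/def2-TZVP//B3LYP-D3(BJ)/def2-SVP in the gas phase of path 2 and that of path 1 lie 0.6 kcal/mol apart, which counts as about the same. As for a verdict, path 1 and path 2 lie too close to name a winner.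

What, then, tells the two transition states apart? Set side by side, the two paths are about the same in the mean share of their change in bond order that the two forming bonds have made and the synchronicity, all at the transition state. Where on the path do they stand? The transition state is early in both paths. Does either path build one bond ahead of the other? At the transition state of path 2, C4-C9 and C3-C5 are about equally far along, and C4-C5 and C3-C9 are about equally far along at the transition state of path 1.

The two products differ in where the cyclobutyl ring and the methyl group stand. Does that difference show in the energy of the whole reaction? For the overall change, the reaction energy in electronic energy between the separate, relaxed molecules of the two sides at ωB97M-V/def2-TZVP//B3LYP-D3(BJ)/def2-SVP in the gas phase on path 1, -94.1 kcal/mol, and that on path 2, -93.8 kcal/mol, are about the same. And what do the barriers come to at the level used for the geometries? The barrier in electronic energy above the separated molecules at B3LYP-D3(BJ)/def2-SVP in the gas phase on path 1, 7.9 kcal/mol, and that on path 2, 8.7 kcal/mol, are about the same.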